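Let us look at what sits on the two central carbons of our reactant, `C[CH2:9][C@@H:5](C)[C:3](C)(C)[O:4]N`. C3 carries two methyl groups and O4, which bears the amino group. Its neighbour C5 carries a methyl group, a hydrogen and the ethyl group, joined through its methylene carbon C9. Now we write the whole step on the board: `C[CH2:9][C@@H:5](C)[C:3](C)(C)[O:4]N>>C[CH2:9][C:3](C)(C)[C@@H:5](C)[O:4]N`. The labels show the two groups trading places across the C3-C5 bond. C3-C9 and C5-O4 form, and C5-C9 and C3-O4 break. C3, C5, C9 and O4 form a ring of four atoms at the transition state.

What did the forecaster make of these structures? The forecaster reasoned that a shift of this kind would have no intermediate to ease it. It expected the barrier to come from stretching a carbon-carbon bond with no stabilization, even with help from the oxygen. The forecaster reasoned that the lone pairs on O4 could bridge C3 and C5. It expected C3-O4 to stretch first, with the ethyl shift lagging. That lag should make the path look like two stages, the oxygen sliding across and the ethyl group following. The forecaster assumed that the product would lie above the reactant, so the transition state should sit late.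

Now we set our terms for the energies: the level is B3LYP-D3(BJ)/def2-SVP in the gas phase and the energies are given in electronic energy, unless something else is named; a barrier is counted from the minimum at the reactant end of the path. By bond order is meant the Wiberg bond order in the IAO basis, by charge the IAO charge.

We put a finger on C5-C9 and C3-O4, the two bonds that break. 50% into the stretch of the path in which the bonds change, the electronic energy at B3LYP-D3(BJ)/def2-SVP in the gas phase stands at 89.0 kcal/mol above the minimum at the reactant end of the path; C3-C9 is 2.27 Å long (bond order 0.18), C5-O4 is 2.21 Å long (0.11), C5-C9 is 2.12 Å long (0.49), C3-O4 is 2.26 Å long (0.26).

Where does the transition state lie? The transition state lies at 56% of the stretch of the path in which the bonds change.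

How high is that saddle point? The calculation gives a 99.5 kcal/mol barrier in electronic energy above the minimum at the reactant end of the path at ωB97M-V/def2-TZVP//B3LYP-D3(BJ)/def2-SVP in the gas phase. Beside it stands a 91.5 kcal/mol barrier in electronic energy above the minimum at the reactant end of the path at B3LYP-D3(BJ)/def2-SVP in the gas phase. The blind forecast of 75.0 kcal/mol for the barrier in electronic energy above the minimum at the reactant end of the path at B3LYP-D3(BJ)/def2-SVP in the gas phase was 16.5 kcal/mol too low.

Now for the position of the saddle point: the blind forecast that the transition state would be late does not hold: the four forming and breaking bonds have made 51% of their change in bond order at the transition state, on average: by that measure (under 40% early, over 60% late) it is central; where it lies on the way, in per cent of the stretch, is another measure.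

Do the bonds change together or one after the other? Along the path C3-C9 and C5-O4 change together.

At what point do the two bonds at C3 reach half of their change? C3-O4 reaches half of its change at 35% of the stretch of the path in which the bonds change, and C3-C9 reaches half of its change at 65% of that stretch. Turning to the sequence at C3, the blind forecast that C3-O4 would change before C3-C9 along the path holds: along the path C3-C9 lags behind C3-O4. The forecast that the path would run in two stages does not hold: along the path the bonds change in one stage.

C3-C9 and C5-O4 are the new bonds to watch now. 98% into the stretch of the path in which the bonds change, the electronic energy at B3LYP-D3(BJ)/def2-SVP in the gas phase stands at 33.8 kcal/mol above the minimum at the reactant end of the path; C3-C9 is 1.81 Å long (bond order 0.90), C5-O4 is 1.70 Å long (0.81), C5-C9 is 2.51 Å long (0.02), C3-O4 is 2.51 Å long (0.01).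

At 98% of that stretch the path is not yet at its end: the energy there lies 33.4 kcal/mol above the minimum at the product end of the path. The whole step comes with a reaction energy of 0.4 kcal/mol in electronic energy between the minima at the two ends of the path at B3LYP-D3(BJ)/def2-SVP in the gas phase.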